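The question is how high the barrier of the following step is, given that one saddle point can be quoted as several correct numbers: `C[S:1]Cc1ccccc1Cl.CC(=O)[CH2:8][Br:2]>>CC(=O)[CH2:8][S@@+:1](C)Cc1ccccc1Cl.[Br-:2]`.

On the left, S1 carries a methyl group and a benzyl group, and the ring of that benzyl group has a chlorine on the carbon next to the point of attachment. C8 is a methylene carbon between Br2 and a carbonyl carbon, and that carbonyl carbon carries a methyl group of its own. On the right, S1 holds three different carbon groups and a formal positive charge, while Br2 stands alone as bromide with a formal negative charge. So S1-C8 forms and C8-Br2 breaks in the same step.

The step drawn here, read from left to right, is a bimolecular alkylation of a sulfide by an alkyl halide to a sulfonium salt.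

Two questions are open. How high does the saddle point stand above the separated molecules, and how far does that number move with the kind of energy and with the level?

What follows is electronic energy at ωB97M-V/def2-TZVP on geometries from B3LYP-D3(BJ)/ma-def2-SVP (with p functions on hydrogen) in a conductor-like polarizable continuum model of acetonitrile wherever nothing else is named, with each barrier counted from the separated molecules; the geometries were optimised in that medium too. On this footing the step has a 14.2 kcal/mol barrier in electronic energy above the separated molecules at ωB97M-V/def2-TZVP//B3LYP-D3(BJ)/ma-def2-SVP (with p functions on hydrogen) in a conductor-like polarizable continuum model of acetonitrile.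

Now the kinds of energy, one at a time, beginning with the vibrational ground state. With zero-point energy included, the saddle point carries a 14.4 kcal/mol barrier in electronic energy with zero-point energy above the separated molecules at ωB97M-V/def2-TZVP//B3LYP-D3(BJ)/ma-def2-SVP (with p functions on hydrogen) in a conductor-like polarizable continuum model of acetonitrile. Going from electronic energy to electronic energy with zero-point energy at B3LYP-D3(BJ)/ma-def2-SVP (with p functions on hydrogen) in a conductor-like polarizable continuum model of acetonitrile moves the barrier, counted from the separated molecules, by 0.2 kcal/mol, which counts as about the same.

Enthalpy is the next kind to place, and the calculation has a 14.8 kcal/mol barrier in enthalpy above the separated molecules at ωB97M-V/def2-TZVP//B3LYP-D3(BJ)/ma-def2-SVP (with p functions on hydrogen) in a conductor-like polarizable continuum model of acetonitrile. Going from electronic energy to enthalpy at B3LYP-D3(BJ)/ma-def2-SVP (with p functions on hydrogen) in a conductor-like polarizable continuum model of acetonitrile moves the barrier, counted from the separated molecules, by 0.6 kcal/mol, which counts as about the same.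

What does free energy make of the same saddle point? The harmonic treatment yields a 25.9 kcal/mol barrier in free energy (harmonic, 1 atm) above the separated molecules at ωB97M-V/def2-TZVP//B3LYP-D3(BJ)/ma-def2-SVP (with p functions on hydrogen) in a conductor-like polarizable continuum model of acetonitrile. Going from electronic energy to free energy (harmonic, 1 atm) at B3LYP-D3(BJ)/ma-def2-SVP (with p functions on hydrogen) in a conductor-like polarizable continuum model of acetonitrile raises the barrier, counted from the separated molecules, by 11.7 kcal/mol. With the low modes handled after Grimme, the step shows a 27.6 kcal/mol barrier in free energy (low modes after Grimme, 1 atm) above the separated molecules at ωB97M-V/def2-TZVP//B3LYP-D3(BJ)/ma-def2-SVP (with p functions on hydrogen) in a conductor-like polarizable continuum model of acetonitrile. Going from electronic energy to free energy (low modes after Grimme, 1 atm) at B3LYP-D3(BJ)/ma-def2-SVP (with p functions on hydrogen) in a conductor-like polarizable continuum model of acetonitrile raises the barrier, counted from the separated molecules, by 13.4 kcal/mol.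

The standard state of a free energy for dissolved molecules is the reference pressure or concentration at which each species is counted. Counted by molarity, the harmonic treatment comes to a 24.0 kcal/mol barrier in free energy (harmonic, 1 M) above the separated molecules at ωB97M-V/def2-TZVP//B3LYP-D3(BJ)/ma-def2-SVP (with p functions on hydrogen) in a conductor-like polarizable continuum model of acetonitrile. The treatment after Grimme, counted the same way, comes to a 25.7 kcal/mol barrier in free energy (low modes after Grimme, 1 M) above the separated molecules at ωB97M-V/def2-TZVP//B3LYP-D3(BJ)/ma-def2-SVP (with p functions on hydrogen) in a conductor-like polarizable continuum model of acetonitrile.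

What remains is the level, with the structures left untouched. With the saddle point and the minima on both sides kept as optimised at B3LYP-D3(BJ)/ma-def2-SVP (with p functions on hydrogen), the barrier in electronic energy above the separated molecules in a conductor-like polarizable continuum model of acetonitrile comes to 6.3 kcal/mol at B3LYP-D3(BJ)/ma-def2-SVP (with p functions on hydrogen), 6.8 kcal/mol at B3LYP-D3(BJ)/def2-TZVP, 15.4 kcal/mol at ωB97X-D/def2-TZVP and 14.2 kcal/mol at ωB97M-V/def2-TZVP.

Where does the step lead once bromide has left C8? The path has a reaction energy of -5.1 kcal/mol in electronic energy between the minima at the two ends of the path at B3LYP-D3(BJ)/ma-def2-SVP (with p functions on hydrogen) in a conductor-like polarizable continuum model of acetonitrile. The step closes with a reaction energy of -5.0 kcal/mol in electronic energy between the minima at the two ends of the path at ωB97M-V/def2-TZVP//B3LYP-D3(BJ)/ma-def2-SVP (with p functions on hydrogen) in a conductor-like polarizable continuum model of acetonitrile.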